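`FC(F)(F)[C:3]1=[CH:9][C@@H:6](C2CC2)[O:1]1>>FC(F)(F)[C:3](/[CH:9]=[CH:6]/C1CC1)=[O:1]`

`COc1ccc([C@@H:6]2[CH:9]=[C:3](C(F)(F)F)[O:1]2)cc1>>COc1ccc(/[CH:6]=[CH:9]/[C:3](C(F)(F)F)=[O:1])cc1`

One class holds both reactions shown: taken from left to right as drawn, either one is a four-electron ring opening of a 2H-oxete.

Single change between the two structures: the group on C6, a cyclopropyl ring in the cyclopropyl member and a 4-methoxyphenyl ring in the 4-methoxyphenyl member. Left-hand side, both members: a four-membered ring of one oxygen and three carbons. Ring atoms are O1, C3, C9 and C6, linked in that sequence, with O1-C6 closing the ring. C3 and C9 share the ring's double bond, and C3 carries a trifluoromethyl group. Right-hand side, both members: an open chain, a ketone with C3 as carbonyl carbon and O1 as carbonyl oxygen, plus a trans double bond between C9 and C6. Bond changes, the same for both: O1-C6 breaks, so the ring is gone. O1-C3 rises to a double bond, C9-C6 rises to a double bond, and C3-C9 drops to a single bond. Where the varied group sits: directly on C6 on both sides, so on an atom whose bonds change. On the left, C6 is the ring carbon bonded to O1; on the right, it is a carbon of the C9-C6 double bond. In the 4-methoxyphenyl member, one benzene ring carbon is bonded to C6, and the methoxy group stands para to that carbon. In the cyclopropyl member, one carbon of the three-membered ring is bonded to C6.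

Gas phase and electronic energy are common to the four reaction energies; a reaction energy is, for both members, the difference between the reactant and the product, each at its lowest located minimum, left-hand side subtracted from right-hand side; lower means more negative or less positive, and a lower member is named only where the two differ by more than 1.0 kcal/mol; reactants and products keep the structures optimised at B3LYP-D3(BJ)/def2-SVP, at whichever level their energy is computed.

The cyclopropyl member has a reaction energy of -30.5 kcal/mol at B3LYP/def2-SVP, the 4-methoxyphenyl member one of -34.6 kcal/mol: a difference of 4.1 kcal/mol, and the 4-methoxyphenyl member lies lower.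

At B3LYP-D3(BJ)/def2-SVP the cyclopropyl member shows a reaction energy of -30.8 kcal/mol, the 4-methoxyphenyl member one of -34.6 kcal/mol; the difference comes to 3.8 kcal/mol, and the lower value belongs to the 4-methoxyphenyl member.

On paper, the 4-methoxyphenyl member's reaction forwards and the cyclopropyl member's backwards add up to an exchange, whose energy is the 4-methoxyphenyl member's reaction energy less the cyclopropyl member's.

The cyclopropyl member's reaction energy shifts by -0.3 kcal/mol between B3LYP/def2-SVP and B3LYP-D3(BJ)/def2-SVP; the 4-methoxyphenyl member's shifts by 0.0 kcal/mol; with its sign, the difference is -4.1 kcal/mol before and -3.8 kcal/mol after the change, 0.3 kcal/mol apart.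

From 264 reactions of this class 368 pairs were formed and counted: the median shift of a reaction energy is 0.6 kcal/mol in size, the median change of a difference 0.3 kcal/mol; eight in ten differences change by 0.6 kcal/mol or less; of 310 pairs with a lower member at B3LYP/def2-SVP, that member is still the lower at B3LYP-D3(BJ)/def2-SVP in 297, the other one in none, and the call is too close in 13; this pair is part of that count.

For a pair of the class that was not counted, take the difference as it stands at B3LYP/def2-SVP and use that value at B3LYP-D3(BJ)/def2-SVP: eight pairs out of ten stay within 0.6 kcal/mol; the lower member stays the lower in 297 of 310 pairs that can be ranked; the 0.3 kcal/mol of a difference compares with 0.6 kcal/mol for a reaction energy on its own: at least double; the counts compare one setting with the other and give no verdict on either level.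

Carried over unchanged, this pair's difference would be off by 0.3 kcal/mol, within the 0.6 kcal/mol allowed; at B3LYP/def2-SVP as at B3LYP-D3(BJ)/def2-SVP, the lower reaction energy belongs to the 4-methoxyphenyl member.

How often such an estimate holds was counted on some computed cases of the class; for further cases it may hold less often.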